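A hydroxyl group sits on the single carbon of methanol, and a carbonyl group sits in the ring of cyclopentanone, with a methylene group on either side of it: `[CH3:9][OH:1].C1CC[C:2](=[O:6])C1>>[CH2:9]=[O:1].C1CC[CH:2]([OH:6])C1`. The step drawn here, read from left to right, is an uncatalysed transfer of two hydrogens from an alcohol to a carbonyl group.

Which atoms of the alcohol take part? In methanol, C9 carries O1 and three hydrogens, and O1 carries H1. H9 is the one hydrogen on C9 that moves; the other two stay where they are. H1 is the only hydrogen on O1.

Which atoms of the ketone take part? C2 is the carbonyl carbon: it is doubly bonded to O6 and singly bonded to two ring carbons. O6 bears no hydrogen on the left of the arrow. The ring of the ketone has five carbon atoms, and none of its ring bonds appears among those that change.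

Where does each hydrogen go? H9 passes from carbon to carbon: H9-C9 breaks and H9-C2 forms. H1 passes from oxygen to oxygen: O1-H1 breaks and H1-O6 forms.

What becomes of the two carbon-oxygen bonds? C9-O1 rises to a double bond. C2-O6 drops to a single bond.

What is new on the right? One product is formaldehyde, whose C9 now bears two hydrogens and a double bond to O1. The other is cyclopentanol, whose C2 now bears the former H9 and a hydroxyl group made of O6 and the former H1. No atom carries a formal charge on either side of the arrow.

The geometries come from B3LYP-D3(BJ)/def2-SVP; the barriers, electronic energies in the gas phase, count from the separated molecules. The barrier of this step: 33.4 kcal/mol at M06-2X/def2-TZVP; 34.7 kcal/mol at ωB97M-V/def2-TZVP; the move, +1.3 kcal/mol. The class's own record, 92 steps computed alike: a median move of +1.3 kcal/mol, eight of ten from +0.9 kcal/mol to +1.6 kcal/mol: this step lies inside that span. In eight of ten or more of these steps the class's median, added to the barrier at M06-2X/def2-TZVP, gave the barrier at ωB97M-V/def2-TZVP to within 0.4 kcal/mol: on a next step of the class computed alike allow for that much. For this step the sum is 34.7 kcal/mol and the barrier at ωB97M-V/def2-TZVP 34.7 kcal/mol: 0.0 kcal/mol apart, within the allowance; taken as it is, the barrier at M06-2X/def2-TZVP misses that at ωB97M-V/def2-TZVP by 1.3 kcal/mol; this step is one of the 92 steps counted.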